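`F[C:4]([CH:9]=[CH2:8])=[CH2:7].c1ccc([C:1](c2ccccc2)=[S:3])cc1`

The fluorine stands on C4, an inner carbon of the diene `[CH2:8]=[CH:9][C:4](=[CH2:7])F`. C4 is bonded directly to the terminal methylene C7 and to C9, whose other neighbour is the unsubstituted terminal methylene C8. In the thiocarbonyl compound `[S:3]=[C:1](c1ccccc1)c1ccccc1`, two phenyl groups stand on C1, the carbon doubly bonded to the sulfur S3. The transformation as drawn, with its labels, is `F[C:4]([CH:9]=[CH2:8])=[CH2:7].c1ccc([C:1](c2ccccc2)=[S:3])cc1>>F[C:4]1=[CH:9][CH2:8][S:3][C:1](c2ccccc2)(c2ccccc2)[CH2:7]1`.

As drawn, from left to right, this step is a hetero-Diels-Alder reaction of a diene with a thiocarbonyl compound.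

Two bonds form: C7-C1 joins the methylene next to the fluorine-bearing carbon to the carbon with the two phenyl groups, and C8-S3 joins the other terminal methylene to sulfur. On the diene side, C7-C4 drops to a single bond, C9-C8 drops to a single bond and C4-C9 rises to a double bond. In the partner, C1-S3 drops to a single bond. The product `FC1=CCSC(c2ccccc2)(c2ccccc2)C1` is a six-membered ring with one sulfur atom in it, and the fluorine remains on a doubly bonded ring carbon.

Two questions open from these structures. How high is the barrier of this step? And how does that number respond when the same structures are evaluated at other levels of theory and in continuum models of a solvent?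

The barrier needs a convention before it can be quoted: unless something else is named, barriers are counted from the separated molecules and given in electronic energy, in the gas phase, at ωB97M-V/def2-TZVP//B3LYP-D3(BJ)/def2-SVP. The calculation finds a barrier of 15.7 kcal/mol at ωB97M-V/def2-TZVP//B3LYP-D3(BJ)/def2-SVP in the gas phase, in electronic energy, above the separated molecules.

The structures can stay as they are while the level at which their energies are evaluated changes. With the saddle point and the minima on both sides kept as optimised at B3LYP-D3(BJ)/def2-SVP, the barrier in electronic energy above the separated molecules in the gas phase comes to 8.8 kcal/mol at B3LYP-D3(BJ)/def2-SVP, 10.0 kcal/mol at B3LYP-D3(BJ)/6-31G(d), 13.2 kcal/mol at M06-2X/6-31G(d), 17.5 kcal/mol at ωB97X-D/def2-TZVP and 15.7 kcal/mol at ωB97M-V/def2-TZVP. Three of these values can also be stated as shifts against the level that produced the geometries. In the first such comparison, set against B3LYP-D3(BJ)/def2-SVP, B3LYP-D3(BJ)/6-31G(d)//B3LYP-D3(BJ)/def2-SVP raises the barrier, counted from the separated molecules, by 1.2 kcal/mol; both barriers are in electronic energy in the gas phase. In the second, set against B3LYP-D3(BJ)/def2-SVP, M06-2X/6-31G(d)//B3LYP-D3(BJ)/def2-SVP raises the barrier, counted from the separated molecules, by 4.4 kcal/mol; both barriers are in electronic energy in the gas phase. In the third, set against B3LYP-D3(BJ)/def2-SVP, ωB97X-D/def2-TZVP//B3LYP-D3(BJ)/def2-SVP raises the barrier, counted from the separated molecules, by 8.7 kcal/mol; both barriers are in electronic energy in the gas phase.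

Continuum models of the medium come last, and there are four of them. With the first, the barrier, counted from the separated molecules, moves by 0.9 kcal/mol on the way from the gas phase into a conductor-like polarizable continuum model of acetonitrile, at B3LYP-D3(BJ)/def2-SVP, in electronic energy: the two values count as about the same. With the second, the barrier, counted from the separated molecules, moves by 0.8 kcal/mol on the way from the gas phase into the SMD (solvation model based on density) continuum model of acetonitrile, at B3LYP-D3(BJ)/def2-SVP, in electronic energy: the two values count as about the same. Turning to the third, the barrier, counted from the separated molecules, moves by 0.4 kcal/mol on the way from the gas phase into a conductor-like polarizable continuum model of toluene, at B3LYP-D3(BJ)/def2-SVP, in electronic energy: the two values count as about the same. With the fourth, the barrier, counted from the separated molecules, rises by 1.3 kcal/mol on the way from the gas phase into the SMD (solvation model based on density) continuum model of toluene, at B3LYP-D3(BJ)/def2-SVP, in electronic energy.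

Where does the step lead? The step shows a -32.5 kcal/mol reaction energy at ωB97M-V/def2-TZVP//B3LYP-D3(BJ)/def2-SVP in the gas phase, in electronic energy, between the minima at the two ends of the path. The path has a -26.1 kcal/mol reaction energy at B3LYP-D3(BJ)/def2-SVP in the gas phase, in electronic energy, between the minima at the two ends of the path.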